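Which bonds are new and which are lost on the product side of `COC(=O)[C:5](C#N)=[N+:7]=[N-:4].CCS(=O)(=O)[C:8]#[N:9]>>CCS(=O)(=O)[C:8]1=[N:9][N:4]=[N:7][C@@:5]1(C#N)C(=O)OC`, and what stands at the reacting atoms?

On the left, C5 of `COC(=O)[C:5](C#N)=[N+:7]=[N-:4]` carries a cyano group and a methyl ester group, and a double bond joins it to N7, the middle nitrogen of the diazo unit, which ends in N4. The formal plus charge stands on N7 and the formal minus charge on N4. The partner `CCS(=O)(=O)[C:8]#[N:9]` has the ethylsulfonyl group on C8, and a triple bond joins C8 to N9. The right side holds one molecule, `CCS(=O)(=O)C1=NN=N[C@@]1(C#N)C(=O)OC`, a ring of five atoms, three of them nitrogen.

As drawn, from left to right, this step is a 1,3-dipolar cycloaddition of a diazo compound to a cyano group.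

The two new bonds are C5-C8 and N4-N9. C5-C8 joins the diazo carbon to the carbon of the sulfonyl-bearing cyano group, and N4-N9 joins the end nitrogen of the diazo unit to the nitrogen of that same group. Both new bonds are drawn as single bonds. No bond breaks in the drawing. C5-N7 drops to a single bond, and C8-N9 drops to a double bond. The product carries formal charges on neither N7 nor N4. C5 has three neighbours on the left and four on the right, and the product is drawn with one definite configuration at this carbon.

The geometries, the harmonic frequencies and the energies all come from one level, B3LYP-D3(BJ)/def2-SVP in the gas phase; a reaction energy here is the product side's energy less the reactant side's, taken between the separate, relaxed molecules of the two sides; the class is one in which two molecules become one; free energies are for ideal gases at 298.15 K, each species at 1 atm. For this step the calculation gives a reaction energy of -4.3 kcal/mol in electronic energy and of 12.2 kcal/mol in free energy: its correction is +16.5 kcal/mol. +14.7 kcal/mol is the entropy term by itself: two freely moving molecules have become one, which trades translation and rotation for vibration; the remaining +1.8 kcal/mol of the correction comes from zero-point energy and thermal enthalpy. Across all classes, over 22,021 computed steps in which two molecules become one (none larger than 28 non-hydrogen atoms), the middle one of the corrections is +18.1 kcal/mol; four in five stay between +16.1 kcal/mol and +19.7 kcal/mol; for a similar step of a class not counted here: add 18.1 kcal/mol to its electronic reaction energy; margin 2.0 kcal/mol. The margin is too narrow for some kinds of joining, though, whose correction is only about 15 kcal/mol. For the 63 steps counted in this class alone the correction has a median of +17.2 kcal/mol and spans +15.9 kcal/mol to +17.8 kcal/mol in four cases of five; this step lies inside that range. For a further step of the class: add 17.2 kcal/mol to its electronic reaction energy to obtain the one in free energy; margin 1.3 kcal/mol, as far as that range reaches from the median; such a margin covers the correction alone and says nothing of how accurate either reaction energy is. The coarser rule, worked on this step, gives 13.8 kcal/mol where the calculation has 12.2 kcal/mol: 1.6 kcal/mol apart, inside the coarser rule's margin of 2.0 kcal/mol. By the class's median, -4.3 kcal/mol plus 17.2 kcal/mol, the estimate for this step is 12.9 kcal/mol: a gap of 0.7 kcal/mol to the computed 12.2 kcal/mol, inside the class's margin of 1.3 kcal/mol; of the two the class's rule lands nearer.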